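Take the drawing and read it with me: `C[C:4]#[C:2][CH2:9][O:3][S@@:7](=O)c1ccc(Cl)cc1>>C[C:4](=[C:2]=[CH2:9])[S:7](=O)(c1ccc(Cl)cc1)=[O:3]`. What sits on the reacting atoms? On the left, C9 is a methylene carbon, joined to O3 and to C2. C2 and C4 are the two carbons of the triple bond, and C4 also carries a methyl group. O3 links C9 to S7, and S7 bears a second oxygen and a chlorophenyl ring. Now look at the right side. You can see that C4-S7 forms and C9-O3 breaks. C2-C9 rises to a double bond, and O3-S7 rises to a double bond as well. The triple bond between C4 and C2 is drawn as a double bond on the right. At the transition state the reacting atoms form a ring of five atoms.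

The step drawn here, read from left to right, is a [2,3] rearrangement of a propargyl sulfinate to an allenyl sulfone.

You have one saddle point between these two ends. How high is it? Does one number answer that, or several, once you change the kind of energy you count? Which number earns the name barrier?

Let us fix the ground: unless something else is named, barriers are counted from the reactant at its lowest located minimum and given in electronic energy, in the gas phase, at ωB97M-V/def2-TZVP//B3LYP-D3(BJ)/def2-SVP. The calculation gives the step a barrier of 28.8 kcal/mol above the reactant at its lowest located minimum, in electronic energy at ωB97M-V/def2-TZVP//B3LYP-D3(BJ)/def2-SVP in the gas phase.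

What happens when vibrations enter? Zero-point energy is the vibrational energy a molecule retains even in its lowest vibrational state. With that term in place, the step shows a barrier of 28.1 kcal/mol above the reactant at its lowest located minimum, in electronic energy with zero-point energy at ωB97M-V/def2-TZVP//B3LYP-D3(BJ)/def2-SVP in the gas phase.

And enthalpy? Here you meet a barrier of 27.3 kcal/mol above the reactant at its lowest located minimum, in enthalpy at ωB97M-V/def2-TZVP//B3LYP-D3(BJ)/def2-SVP in the gas phase.

What about free energy? Move on to it, and you find a barrier of 31.6 kcal/mol above the reactant at its lowest located minimum, in free energy (harmonic, 1 atm) at ωB97M-V/def2-TZVP//B3LYP-D3(BJ)/def2-SVP in the gas phase.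

The low modes are the next thing to handle. Treated after Grimme, they give a barrier of 29.8 kcal/mol above the reactant at its lowest located minimum, in free energy (low modes after Grimme, 1 atm) at ωB97M-V/def2-TZVP//B3LYP-D3(BJ)/def2-SVP in the gas phase.

Last comes the standard state. Switch it, and the harmonic treatment gives a barrier of 31.6 kcal/mol above the reactant at its lowest located minimum, in free energy (harmonic, 1 M) at ωB97M-V/def2-TZVP//B3LYP-D3(BJ)/def2-SVP in the gas phase. The treatment after Grimme, with that switch, gives a barrier of 29.8 kcal/mol above the reactant at its lowest located minimum, in free energy (low modes after Grimme, 1 M) at ωB97M-V/def2-TZVP//B3LYP-D3(BJ)/def2-SVP in the gas phase.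

Where does the step lead? The path ends with a reaction energy that comes to -0.9 kcal/mol between the minima at the two ends of the path, in electronic energy at B3LYP-D3(BJ)/def2-SVP in the gas phase. The step also shows a reaction energy that comes to -12.7 kcal/mol between the minima at the two ends of the path, in electronic energy at ωB97M-V/def2-TZVP//B3LYP-D3(BJ)/def2-SVP in the gas phase.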